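Exam question: how high is the barrier of the step drawn below, and how does the number quoted depend on what is being quoted?

In `C[N+:9](C)(C)[N-:5][C:6](=[O:7])[c:1]1cc(F)cc(F)c1>>C[N:9](C)C.Fc1cc(F)c[c:1]([N:5]=[C:6]=[O:7])c1`, N9 bears three methyl groups and a formal positive charge, and it is bonded to N5, which bears a formal negative charge. N5 is also bonded to the acyl carbon C6, which carries the carbonyl oxygen O7 and the ring atom C1 of a benzene ring with two fluorine atoms. Reading across to the right, C1-N5 forms, C1-C6 breaks and N5-N9 breaks. C6-N5 rises to a double bond. The products are the amine `CN(C)C` and `[O:7]=[C:6]=[N:5][c:1]1cc(F)cc(F)c1`, in which N5 stands on the ring at C1.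

The step drawn here, read from left to right, is a Curtius-type rearrangement of an N-acyl aminimide, the carbon group passing from the acyl carbon to nitrogen as the tertiary amine leaves.

How high does the saddle point of this step stand above the reactant? What number results when the kind of energy changes, and what when the level or the medium changes?

For the answer, what follows is electronic energy at ωB97M-V/def2-TZVP on geometries from B3LYP-D3(BJ)/def2-SVP in the gas phase wherever nothing else is named, with each barrier counted from the reactant at its lowest located minimum. On that footing the calculation places the saddle point at a barrier of 40.8 kcal/mol in electronic energy above the reactant at its lowest located minimum at ωB97M-V/def2-TZVP//B3LYP-D3(BJ)/def2-SVP in the gas phase.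

Zero-point energy comes next, and the step shows a barrier of 36.7 kcal/mol in electronic energy with zero-point energy above the reactant at its lowest located minimum at ωB97M-V/def2-TZVP//B3LYP-D3(BJ)/def2-SVP in the gas phase. Enthalpy brings a barrier of 37.7 kcal/mol in enthalpy above the reactant at its lowest located minimum at ωB97M-V/def2-TZVP//B3LYP-D3(BJ)/def2-SVP in the gas phase. Free energy then gives a barrier of 35.0 kcal/mol in free energy (harmonic, 1 atm) above the reactant at its lowest located minimum at ωB97M-V/def2-TZVP//B3LYP-D3(BJ)/def2-SVP in the gas phase.

The standard state of a free energy for dissolved species is the reference concentration at which each species is taken, and the free energy belongs to that concentration.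

On the molar standard state the step has a barrier of 35.0 kcal/mol in free energy (harmonic, 1 M) above the reactant at its lowest located minimum at ωB97M-V/def2-TZVP//B3LYP-D3(BJ)/def2-SVP in the gas phase. The treatment of the low modes is the remaining choice, and it gives a barrier of 35.5 kcal/mol in free energy (low modes after Grimme, 1 atm) above the reactant at its lowest located minimum at ωB97M-V/def2-TZVP//B3LYP-D3(BJ)/def2-SVP in the gas phase. Its molar counterpart is a barrier of 35.5 kcal/mol in free energy (low modes after Grimme, 1 M) above the reactant at its lowest located minimum at ωB97M-V/def2-TZVP//B3LYP-D3(BJ)/def2-SVP in the gas phase.

What happens to the electronic barrier when the geometries stay and the method changes?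

With the saddle point and the minima on both sides kept as optimised at B3LYP-D3(BJ)/def2-SVP, the barrier in electronic energy above the reactant at its lowest located minimum in the gas phase comes to 37.0 kcal/mol at B3LYP-D3(BJ)/def2-SVP, 33.9 kcal/mol at B3LYP-D3(BJ)/def2-TZVP, 42.5 kcal/mol at M06-2X/6-31G(d), 39.9 kcal/mol at ωB97X-D/6-311+G(d,p) and 40.8 kcal/mol at ωB97M-V/def2-TZVP. Taken one at a time, set against B3LYP-D3(BJ)/def2-SVP, B3LYP-D3(BJ)/def2-TZVP//B3LYP-D3(BJ)/def2-SVP lowers the barrier, counted from the reactant at its lowest located minimum, by 3.1 kcal/mol, both in electronic energy in the gas phase. In the same way, set against B3LYP-D3(BJ)/def2-SVP, M06-2X/6-31G(d)//B3LYP-D3(BJ)/def2-SVP raises the barrier, counted from the reactant at its lowest located minimum, by 5.5 kcal/mol, both in electronic energy in the gas phase. The remaining comparison is this: set against B3LYP-D3(BJ)/def2-SVP, ωB97X-D/6-311+G(d,p)//B3LYP-D3(BJ)/def2-SVP raises the barrier, counted from the reactant at its lowest located minimum, by 2.9 kcal/mol, both in electronic energy in the gas phase.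

The last variation is the medium, with two solvents, each in two continuum models.

For the first solvent, going from the gas phase to a conductor-like polarizable continuum model of acetonitrile at B3LYP-D3(BJ)/def2-SVP, in electronic energy, raises the barrier, counted from the reactant at its lowest located minimum, by 4.6 kcal/mol, and going from the gas phase to the SMD (solvation model based on density) continuum model of acetonitrile at B3LYP-D3(BJ)/def2-SVP, in electronic energy, raises the barrier, counted from the reactant at its lowest located minimum, by 4.4 kcal/mol. For the second, going from the gas phase to a conductor-like polarizable continuum model of toluene at B3LYP-D3(BJ)/def2-SVP, in electronic energy, raises the barrier, counted from the reactant at its lowest located minimum, by 2.5 kcal/mol, and going from the gas phase to the SMD (solvation model based on density) continuum model of toluene at B3LYP-D3(BJ)/def2-SVP, in electronic energy, raises the barrier, counted from the reactant at its lowest located minimum, by 1.9 kcal/mol.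

Past the saddle point the path ends at the amine and the ring product.

The reaction shows a -25.8 kcal/mol reaction energy in electronic energy between the minima at the two ends of the path at B3LYP-D3(BJ)/def2-SVP in the gas phase.

The step has a -21.0 kcal/mol reaction energy in electronic energy between the minima at the two ends of the path at ωB97M-V/def2-TZVP//B3LYP-D3(BJ)/def2-SVP in the gas phase.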